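Let us begin with what the forecaster could see, and what not. It saw the two drawn structures, the labelled atoms, the list of bonds that change, and the question. It saw no energy, no length and no bond order from any calculation. You are in the same position for the next few minutes, so look at the drawing with me.

The reactant is `c1cncc([C:6]([S:1][CH2:3][CH:8]=[CH2:5])=[CH2:2])c1` and the product is `c1cncc([C:6](=[S:1])[CH2:2][CH2:5][CH:8]=[CH2:3])c1`. Sulfur S1 joins two pieces. On one side it is bonded to C6, which carries the pyridyl ring and a double bond to the methylene C2. On the other side it is bonded to the methylene C3, which leads on to C8 and then by a double bond to the end carbon C5. What has to happen? C2-C5 forms. S1-C3 breaks. In the drawing C6-S1 rises to a double bond and C2-C6 drops to a single bond. On the allyl side C3-C8 rises to a double bond and C8-C5 drops to a single bond. Count the reacting atoms round: S1, C6, C2, C5, C8, C3. That is a ring of six atoms at the transition state, and its shape is a chair.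

Now the reasoning from the structures alone. The forecaster reasoned that the bond from sulfur to carbon is long and weak and would stretch easily. It thought that the diffuse orbitals of sulfur would let this bond still share electron density at a considerable length, so it expected the breaking bond to be fairly long at the transition state. The two carbon ends, it reasoned, would have to come close in order to bond, so the forming bond was expected to be the slightly shorter of the two distances. On the energy, the forecaster argued that the pyridyl group on C6 would steady the partial charge growing on C6 and S1 and would trim the barrier slightly. It also thought that the softness of sulfur should make the barrier smaller than in the oxygen analogue. How far along would the transition state lie? The forecaster judged that the product would not be strongly stabilised against the reactant, so it expected a transition state roughly midway, with both bonds changed to a like extent.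

So much for the view from the drawing. Turn to the optimised structures, and take the forming bond as your starting point. The saddle point has C2-C5 measuring 2.10 Å at the transition state, against C2-C5 measuring 1.55 Å at the product end of the path. On that distance, the blind forecast of 2.30 Å for C2-C5 at the transition state is 0.20 Å longer than the calculated value. And the bond to sulfur? The path starts with S1-C3 measuring 1.85 Å at the reactant end of the path, and the saddle point shows S1-C3 measuring 2.28 Å at the transition state. The forecast of 2.42 Å for S1-C3 is 0.14 Å longer than the calculated value and counts as a hit.

How high is the climb? You need a convention for the energies: the level is ωB97M-V/def2-TZVP//B3LYP-D3(BJ)/def2-SVP in the gas phase and the energies are given in electronic energy, unless something else is named; a barrier is counted from the minimum at the reactant end of the path. The calculation finds a 25.6 kcal/mol barrier in electronic energy above the minimum at the reactant end of the path at ωB97M-V/def2-TZVP//B3LYP-D3(BJ)/def2-SVP in the gas phase. For the height, then, the blind forecast of 26.0 kcal/mol for the barrier in electronic energy above the minimum at the reactant end of the path at ωB97M-V/def2-TZVP//B3LYP-D3(BJ)/def2-SVP in the gas phase lies 0.4 kcal/mol over the calculated value and counts as a hit. The two ends of the path are linked by a reaction energy in electronic energy between the minima at the two ends of the path at ωB97M-V/def2-TZVP//B3LYP-D3(BJ)/def2-SVP in the gas phase that comes to -2.6 kcal/mol.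

What remains is the place of the saddle point along the path, and for that you need bond orders. A word on what they mean here: bond orders are Wiberg bond orders in the IAO basis and charges are IAO charges, at B3LYP-D3(BJ)/def2-SVP. In the six-membered chair you find C2-C5 with a bond order of 0.44 at the transition state and S1-C3 with a bond order of 0.50. Put as progress, C2-C5 has covered 46% of the way to its product bond order, and S1-C3 has covered 48% of the way to its product bond order. On average the two forming and breaking bonds stand at 47% of their change in bond order. As to where that puts the saddle point, the blind forecast that the transition state would be central holds: this is a central transition state.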